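Question: in the step `C[C:7](C)=[C:8]=O.CC(=O)[C:3]#[CH:5]>>CC(=O)[C:3]1=[CH:5][C:7](C)(C)[C:8]1=O`, what stands at the reacting atoms, and which bonds are new and which are gone on the product side? Two methyl groups sit on C7 of the ketene `C[C:7](C)=[C:8]=O`, and its other reacting atom, C8, carries the oxygen atom of the carbon-oxygen double bond. An acetyl group sits on C3 of the alkyne `[CH:5]#[C:3]C(C)=O`, and C5, the terminal carbon of the triple bond, bears one hydrogen. The step drawn here, read from left to right, is a [2+2] cycloaddition of a ketene with an alkyne to a cyclobutenone. On the left stand two molecules, and on the right stands one, the cyclobutenone `CC(=O)[C:3]1=[CH:5][C:7](C)(C)[C:8]1=O`. Two bonds are new, and both join the ketene to the alkyne. C7-C5 forms between the carbon with the two methyl groups and the hydrogen-bearing end of the alkyne. C8-C3 forms between the carbonyl carbon of the ketene and the alkyne carbon with the acetyl group. No pair of atoms comes apart; what is gone is one bond out of each of two multiple bonds. C7-C8, a double bond in the ketene, drops to a single bond, and C3-C5, a triple bond in the alkyne, is a double bond in the product. The ring of the product has four carbon atoms. C3 and C5 are its two alkene carbons, C7 is its saturated carbon and C8 is its ketone carbon. A reaction energy here is the product side's energy less the reactant side's, taken between the separate, relaxed molecules of the two sides; throughout this class two molecules become one; the level is B3LYP-D3(BJ)/def2-SVP in the gas phase, for geometries and harmonic frequencies too. The electronic reaction energy of this step, -48.5 kcal/mol, becomes -44.6 kcal/mol with zero-point energy: the correction amounts to +3.9 kcal/mol. Zero-point energy is what vibrations hold even at absolute zero; where two molecules join, part of their translation and rotation turns into new vibrations, which add to the product side's zero-point energy. Over 22,029 computed steps of every class in which two molecules become one (up to 28 non-hydrogen atoms), the median correction is +4.5 kcal/mol, four in five from +3.4 kcal/mol to +5.6 kcal/mol; where no class is known, add 4.5 kcal/mol to the electronic reaction energy and keep a margin of 1.1 kcal/mol. That margin comes from the classes counted, most of them cycloadditions, and holds less often outside them. +4.0 kcal/mol is the median correction of 76 counted steps of this one class; four in five of them lie from +3.5 kcal/mol to +5.2 kcal/mol; the step told here stands inside that range. On a further step of the class the estimate of the reaction energy with zero-point energy is its electronic reaction energy plus 4.0 kcal/mol, give or take 1.2 kcal/mol (how far that range reaches from its median); a margin here is on the correction alone, not on the reaction energy's own accuracy. For this step the count of molecules alone leads to -44.0 kcal/mol, the calculation to -44.6 kcal/mol: a gap of 0.6 kcal/mol, inside the count's margin of 1.1 kcal/mol. Worked with the class's median, -48.5 kcal/mol plus 4.0 kcal/mol comes to -44.5 kcal/mol, 0.1 kcal/mol from the computed -44.6 kcal/mol, inside the class's margin of 1.2 kcal/mol; here the class's rule comes nearer.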